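`[C-:5]#[O+:6].C[NH:4][C:9]#N`

If I swap the hydrogen on N4 for an amino group, what happens to the barrier for carbon monoxide slipping into the N4-C9 bond?

Start with the drawing. In the hydrogen member, `[C-]#[O+]` meets `CNC#N` and gives `CNC(=O)C#N`; with labels, the step reads `[C-:5]#[O+:6].C[NH:4][C:9]#N>>C[NH:4][C:5](=[O:6])[C:9]#N`. In the amino member, the partner is `C[N:4](N)[C:9]#N` and the product is `C[N:4](N)[C:5](=[O:6])[C:9]#N`. The carbon of carbon monoxide, C5, ends up between the two old neighbours: C5-C9 forms, N4-C5 forms, and N4-C9 breaks. The product is an amide whose carbonyl carbon also carries the cyano group. At the transition state, three of the four labelled atoms form a ring, and a bond that changes lies outside it.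

The one change sits directly on a reacting atom. N4 carries a methyl group in both members. Its other substituent is a hydrogen in one member and an amino group in the other, and N4 is bonded to C9 in the reactant and to C5 in the product. That leaves four plain questions. Does the swap move the barrier? How far has each bond come at the transition state? What charge does N4 carry there? And where does the step end?

Take the barrier to begin with. Energies are given in electronic energy at ωB97M-V/def2-TZVP//B3LYP-D3(BJ)/def2-SVP in the gas phase, unless something else is named, and a barrier is counted from the complex of the two partners. For this pair, from the hydrogen member to the amino member the barrier in electronic energy above the complex of the two partners at ωB97M-V/def2-TZVP//B3LYP-D3(BJ)/def2-SVP in the gas phase goes down by 2.8 kcal/mol, from 69.0 kcal/mol to 66.2 kcal/mol.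

Now for the two transition states, one bond at a time. Bond orders are Wiberg bond orders in the IAO basis and charges are IAO charges, at B3LYP-D3(BJ)/def2-SVP. The new bond at the substituted atom is N4-C5, and the natural comparison is with the other new bond, C5-C9. C5-C9 is further along than N4-C5 at the transition state of the hydrogen member, and at the transition state of the amino member, N4-C5 is less advanced than C5-C9.

Next comes the bond that breaks, N4-C9, the other one at the substituted atom. At the transition state of the hydrogen member, C5-C9 is further along than N4-C9, and at the transition state of the amino member, C5-C9 is further along than N4-C9.

What about N4 itself, the atom that carries the new group? The charge on N4 at the transition state of the amino member, -0.12 e, is more positive than that at the transition state of the hydrogen member, -0.35 e.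

Turning to the remaining features of the transition state, the two members are about the same in the mean share of their change in bond order that the three forming and breaking bonds have made, the charge on C5, the charge on C9 and the synchronicity, all at the transition state. As for its place on the path, the transition state is late in both members.

Where does the step end? The reaction energy in electronic energy between the minima at the two ends of the path at ωB97M-V/def2-TZVP//B3LYP-D3(BJ)/def2-SVP in the gas phase for the amino member, -16.2 kcal/mol, is lower than that for the hydrogen member, -14.6 kcal/mol.

One last check on the method: the hydrogen member has a 60.7 kcal/mol barrier in electronic energy above the complex of the two partners at B3LYP-D3(BJ)/def2-SVP in the gas phase for the hydrogen member, and the amino member has a 58.3 kcal/mol barrier in electronic energy above the complex of the two partners at B3LYP-D3(BJ)/def2-SVP in the gas phase for the amino member.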